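Where between its two ends does the transition state of this step lie, and how high does it stand? Here is the step as drawn: `COC[S-:2].C[S:8][S:3]C1OCCO1>>COC[S:2][S:8]C.C1COC([S-:3])O1`. As drawn, from left to right, this step is a thiol-disulfide exchange, in which a thiolate attacks one sulfur of a disulfide and the other sulfur leaves as a thiolate. This calculation treats one thiolate anion and one disulfide in a continuum model of the solvent, with no explicit solvent molecule and with no thiol or added base.

Names for the notes: partner A is `COC[S-:2]`, which bears S2, and partner B is `C[S:8][S:3]C1OCCO1`, which bears S3 and S8. S2 carries the formal negative charge and sits on a methylene carbon that also bears a methoxy group. S8 bears a methyl group, and S3 sits on a carbon flanked by two ring oxygens. That ring, seen on its own, has five members. Reading the two sides against each other: S2-S8 forms, S8-S3 breaks, and the negative charge ends on S3. Nothing else changes its connections. Open points: how are the three sulfurs arranged at the saddle point, and how stretched are the two bonds there?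

The old bond begins as S8-S3 measuring 2.09 Å at the reactant end of the path, and the new one finishes as S2-S8 measuring 2.09 Å at the product end of the path. The optimised saddle point has 2.57 Å for S2-S8 and 2.44 Å for S8-S3 at the transition state, along with an angle S2-S8-S3 of 175° at the transition state. What motion carries the system across? This structure has a single imaginary frequency of 159i cm-1, and of the stretching of the two forming and breaking bonds in the imaginary mode, S2-S8 makes up 55%.

A note to self on wording: by bond order is meant the Wiberg bond order in the IAO basis, at B3LYP-D3(BJ)/ma-def2-SVP (with p functions on hydrogen). How far has each bond come? The saddle point has a bond order of 0.44 for S2-S8 at the transition state and a bond order of 0.55 for S8-S3. S2-S8 has made 43% of its change in bond order, and S8-S3 has made 46% of its change in bond order. The two forming and breaking bonds have made 44% of their change in bond order on average. As for its place on the path, this is a central transition state.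

Which way round do the frontier orbitals of the partners pair up? The gap from the HOMO of partner A to the LUMO of partner B at B3LYP-D3(BJ)/ma-def2-SVP (with p functions on hydrogen), 4.0 eV, is smaller than the gap from the HOMO of partner B to the LUMO of partner A at B3LYP-D3(BJ)/ma-def2-SVP (with p functions on hydrogen), 7.1 eV.

Energies need their convention next: unless something else is named, barriers are counted from the separated molecules and given in free energy (harmonic, 1 M), in a conductor-like polarizable continuum model of water, at ωB97M-V/def2-TZVP//B3LYP-D3(BJ)/ma-def2-SVP (with p functions on hydrogen); the geometries were optimised in that medium too. What does it cost to bend each partner into its saddle-point shape? The electronic distortion energy of partner B at B3LYP-D3(BJ)/ma-def2-SVP (with p functions on hydrogen) in a conductor-like polarizable continuum model of water, 15.3 kcal/mol, is larger than that of partner A, 0.1 kcal/mol. Against that cost stands an electronic interaction energy of -14.7 kcal/mol between the two distorted partners at the transition state at B3LYP-D3(BJ)/ma-def2-SVP (with p functions on hydrogen) in a conductor-like polarizable continuum model of water.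

How high is the climb? The calculation gives a barrier of 17.9 kcal/mol at ωB97M-V/def2-TZVP//B3LYP-D3(BJ)/ma-def2-SVP (with p functions on hydrogen) in a conductor-like polarizable continuum model of water, in free energy (harmonic, 1 M), above the separated molecules. Where does the step end? It closes with a -3.5 kcal/mol reaction energy at ωB97M-V/def2-TZVP//B3LYP-D3(BJ)/ma-def2-SVP (with p functions on hydrogen) in a conductor-like polarizable continuum model of water, in free energy (harmonic, 1 M), between the separate, relaxed molecules of the two sides.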